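The bonds to be made and broken are read off `Cc1cccc([S@@H+:6][Si-:7](C)C)c1>>Cc1cccc([S:6][SiH:7](C)C)c1`: Si7-H6 forms and S6-H6 breaks. The step drawn here, read from left to right, is a shift of a hydrogen from sulfur to silicon in the Lewis adduct of a silylene with a single thiol molecule, the second half of the insertion into the S-H bond, computed in the gas phase. In the drawn reactant, S6 carries H6, Si7 and a benzene ring with a methyl group in the meta position, and it bears the formal positive charge. Si7 carries two methyl groups and the formal negative charge. S6 and Si7 are joined on both sides of the arrow, and the drawn product has neither formal charge. H6 therefore moves between two atoms that are bonded to each other.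

How long are the two bonds to H6 at the saddle point? The two ends of the path frame the move, with an S6-H6 distance of 1.35 Å at the reactant end of the path and an Si7-H6 distance of 1.49 Å at the product end of the path. Between them stands the saddle point, with lengths of 1.71 Å for Si7-H6 and 1.60 Å for S6-H6 at the transition state.

Two measures come in here: by bond order is meant the Wiberg bond order in the IAO basis, by charge the IAO charge, at B3LYP-D3(BJ)/def2-SVP. How far has each of the two bonds come? The saddle point shows an Si7-H6 bond order of 0.49 at the transition state and an S6-H6 bond order of 0.47. The link between S6 and Si7, drawn as a single bond on both sides, stands beside them with an Si7-S6 bond order of 0.59. In terms of progress, Si7-H6 has made 55% of its change in bond order, and S6-H6 has made 54% of its change in bond order. At the transition state, Si7-H6 and S6-H6 are about equally far along. Where between reactant and product does the saddle point lie, and does the path break into separate stages? The transition state is central, and along the path the bonds change in one stage.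

Which atom gives up electrons as H6 crosses from S6 to Si7? On the sulfur side, the calculation has S6 with a charge of 0.19 e at the reactant end of the path, next to S6 with a charge of -0.04 e at the transition state. On the silicon side stand Si7 with a charge of 0.30 e at the reactant end of the path and Si7 with a charge of 0.55 e at the transition state. The hydrogen in transit appears as H6 with a charge of 0.10 e at the reactant end of the path and H6 with a charge of 0.05 e at the transition state.

How high is the climb to this saddle point? Energies enter at this point, and the level is ωB97M-V/def2-TZVP//B3LYP-D3(BJ)/def2-SVP in the gas phase, the energies are given in electronic energy and a barrier is counted from the minimum at the reactant end of the path, unless something else is named. Across the methods used, one set of structures, the saddle point and the minima on both sides as optimised at B3LYP-D3(BJ)/def2-SVP, gives a barrier in electronic energy above the minimum at the reactant end of the path in the gas phase of 6.2 kcal/mol at B3LYP-D3(BJ)/def2-SVP, 7.3 kcal/mol at B3LYP/6-31G(d), 5.9 kcal/mol at PBE0-D3(BJ)/def2-SVP, 9.0 kcal/mol at ωB97X-D/def2-TZVP and 11.2 kcal/mol at ωB97M-V/def2-TZVP. With a continuum around the molecule, the barrier, counted from the reactant at its lowest located minimum, rises by 1.2 kcal/mol on the way from the gas phase into the SMD (solvation model based on density) continuum model of toluene, at B3LYP-D3(BJ)/def2-SVP, in electronic energy. For the second solvent, the barrier, counted from the reactant at its lowest located minimum, rises by 3.2 kcal/mol on the way from the gas phase into the SMD (solvation model based on density) continuum model of acetonitrile, at B3LYP-D3(BJ)/def2-SVP, in electronic energy. Where does the step end? The path finishes with a -57.8 kcal/mol reaction energy at ωB97M-V/def2-TZVP//B3LYP-D3(BJ)/def2-SVP in the gas phase, in electronic energy, between the minima at the two ends of the path.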